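In the ketone `COC[C:4](=[O:7])c1ccco1`, the carbonyl carbon C4 carries a furan ring and a methoxymethyl arm, and its oxygen O7 bears no hydrogen. In the alcohol `[CH3:8][OH:5]`, the carbon C8 carries H8 and the oxygen O5 carries H5. The reaction as drawn runs `[CH3:8][OH:5].COC[C:4](c1ccco1)=[O:7]>>[CH2:8]=[O:5].COC[C@H:4](c1ccco1)[OH:7]`. H8-C4 and H5-O7 form, while H8-C8 and O5-H5 break. As the structures show, C8-O5 rises to a double bond and C4-O7 drops to a single bond. The step drawn here, read from left to right, is an uncatalysed transfer of two hydrogens from an alcohol to a carbonyl group.

The forecaster expected H8 to move as a hydride and H5 to move as a proton. It reasoned that no metal or acid would assist and that the carbonyl oxygen would be only weakly activated. It thought the furan ring would resist hydride addition, and it judged that the methoxymethyl arm would help slightly. The forecaster concluded that these groups would bring no great lowering of the barrier. The forecaster expected H5-O7 to change before H8-C4 because O5-H5 should stretch more easily than H8-C8. It thought the hydride motion would be the late-developing component. The forecaster judged the overall change to be roughly thermoneutral to mildly uphill, and it expected a central transition state. The forecaster pictured a single passage with no hidden intermediate, and it expected the path to run in one stage.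

Unless something else is named, an energy here is an electronic energy at B3LYP-D3(BJ)/def2-SVP in the gas phase, and a barrier is counted from the complex of the two partners. Charges are IAO charges and bond orders are Wiberg bond orders in the IAO basis. H8 and H5 are the atoms to watch along the path. 5% into the stretch of the path in which the bonds change, the electronic energy at B3LYP-D3(BJ)/def2-SVP in the gas phase stands at 15.0 kcal/mol above the complex of the two partners; H8-C4 is 1.89 Å long (bond order 0.05), H5-O7 is 1.57 Å long (0.13), H8-C8 is 1.10 Å long (0.89), O5-H5 is 0.98 Å long (0.75).

Where does the transition state lie? The transition state lies at 43% of the stretch of the path in which the bonds change. As for its character, the blind forecast that the transition state would be central holds: the four forming and breaking bonds have made 53% of their change in bond order at the transition state, on average: by that measure (under 40% early, over 60% late) it is central; where it lies on the way, in per cent of the stretch, is another measure. How high is the climb to this saddle point? The climb comes out as a 39.6 kcal/mol barrier in electronic energy above the complex of the two partners at ωB97M-V/def2-TZVP//B3LYP-D3(BJ)/def2-SVP in the gas phase. The path's own profile has a 36.2 kcal/mol barrier in electronic energy above the complex of the two partners at B3LYP-D3(BJ)/def2-SVP in the gas phase. The blind forecast of 42.0 kcal/mol for the barrier in electronic energy above the complex of the two partners at B3LYP-D3(BJ)/def2-SVP in the gas phase came out 5.8 kcal/mol too high.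

Do the bonds change together or one after the other? The blind forecast that H5-O7 would change before H8-C4 along the path does not hold: along the path H5-O7 and H8-C4 change together. H5-O7 reaches half of its change at 41% of the stretch of the path in which the bonds change, and H8-C4 reaches half of its change at 44% of that stretch. At the saddle point itself, H5-O7 and O5-H5 are about equally far along at the transition state. Turning to the profile as a whole, the blind forecast that the path would run in one stage holds: the path has a single stage.

The two bonds that break, H8-C8 and O5-H5, are the ones to read next, beyond the saddle point. 49% into the stretch of the path in which the bonds change, the electronic energy at B3LYP-D3(BJ)/def2-SVP in the gas phase stands at 34.2 kcal/mol above the complex of the two partners; H8-C4 is 1.24 Å long (bond order 0.60), H5-O7 is 1.05 Å long (0.62), H8-C8 is 1.45 Å long (0.31), O5-H5 is 1.36 Å long (0.25). The point at 49% of that stretch is not the path's end: its energy stands 19.9 kcal/mol above the minimum at the product end of the path. The calculation gives a 14.3 kcal/mol reaction energy in electronic energy between the minima at the two ends of the path at B3LYP-D3(BJ)/def2-SVP in the gas phase.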